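What correction links this step's reaction energy in one kind of energy to its reaction energy in another, and what margin goes with that correction?

Let us take it patiently, from the drawing. The ring of atoms in which the bonds change appears in the reaction `C[N-:9][N+:7]#[C:3]C(F)(F)F.COC[N:6]=[CH2:8]>>COC[N:6]1[C:3](C(F)(F)F)=[N:7][N:9](C)[CH2:8]1`, and it has five members: C3, N7 and N9 from one molecule, N6 and C8 from the other.

As drawn, from left to right, this step is a 1,3-dipolar cycloaddition of a nitrile imine to an imine.

In the nitrile imine, C3 is triple-bonded to N7, which carries a formal positive charge, and the neighbouring N9 carries a formal negative charge. A trifluoromethyl group sits on C3 and a methyl group on N9. In the imine, N6 is double-bonded to C8, a methylene end, and N6 bears a methoxymethyl group.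

The product side holds one neutral molecule with a five-membered ring. Two bonds are new there: C3-N6 joins the carbon end of the nitrile imine to the imine nitrogen, and N9-C8 joins the negatively charged nitrogen to the methylene carbon. C3-N7 drops to a double bond, and N6-C8 drops to a single bond. No pair of atoms bonded on the reactant side comes apart on the product side. The formal charges on N7 and N9 are gone.

The two reaction energies told here are taken between the separate, relaxed molecules of the two sides, as the product side's energy less the reactant side's; throughout this class two molecules become one; geometries, harmonic frequencies and energies are all computed at B3LYP-D3(BJ)/def2-SVP in the gas phase. A correction of +5.1 kcal/mol leads from this step's reaction energy of -67.1 kcal/mol in electronic energy to -62.0 kcal/mol with zero-point energy. Joining two molecules into one turns part of their free motion into vibrations; each vibration holds zero-point energy even at absolute zero, and the product side carries more of that energy. Leaving the class aside and counting all 22,029 computed steps in which two molecules become one, none larger than 28 non-hydrogen atoms, around a median of +4.5 kcal/mol, four in five of the corrections lie from +3.4 kcal/mol to +5.6 kcal/mol; without a class to go by, the estimate is the electronic reaction energy plus 4.5 kcal/mol, give or take 1.1 kcal/mol. That count is mostly of cycloadditions, though, and a whole class of any kind can lie outside its margin. +5.3 kcal/mol is the median correction of 49 counted steps of this one class; four in five of them lie from +4.6 kcal/mol to +6.3 kcal/mol; the step told here stands inside that range. The finer rule puts the reaction energy with zero-point energy of a further step of the class at its electronic reaction energy plus 5.3 kcal/mol, margin 1.0 kcal/mol (how far that range reaches from its median); such a margin covers the correction alone and says nothing of how accurate either reaction energy is. On this step the coarser rule gives -62.6 kcal/mol against -62.0 kcal/mol computed: 0.6 kcal/mol apart, inside the coarser rule's margin of 1.1 kcal/mol. The class's rule, worked likewise: -67.1 kcal/mol plus 5.3 kcal/mol gives -61.8 kcal/mol, 0.2 kcal/mol from the computed -62.0 kcal/mol, inside the class's margin of 1.0 kcal/mol; here the class's rule comes nearer.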